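The first thought on seeing the two structures would be a thermal, uncatalysed cycloaddition of a ketene to an aldehyde, giving a lactone ring. Partner A is `C[C:4](=[C:8]=O)C(C)C`, which bears C4 and C8, and partner B is `[O:2]=[CH:1]CC(F)F`, which bears C1 and O2. Two bonds form, C4-C1 and C8-O2. C4-C8 drops to a single bond, and C1-O2 drops to a single bond as well. The drawn product is a four-membered ring with a carbonyl group on one of its carbons. C4 carries a methyl and an isopropyl group, and C1 carries a difluoroethyl chain.

The forecaster reasoned that the lone pair on O2 would attack C8 as nucleophile on electrophile, and that the carbon-oxygen bond would form well ahead of the carbon-carbon bond. The forecaster thought that the two groups on C4 would make that atom slightly electron-rich and hold back C4-C1, which should push that distance out. The forecaster judged that the fluorines of the chain would make C1 more electrophilic but O2 a poorer donor, and that the attack on C8 would gain no help from them. It reasoned that an uncatalysed bimolecular step would carry an entropy penalty, and that the two substituent effects would add to that cost. The forecaster expected C8-O2 to be far advanced at the saddle point and C4-C1 to be still long. The forecaster concluded that a nearly made bond beside a long one would place the transition state central between reactant and product, and that a reaction moderately downhill in free energy would do the same.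

The next question concerns the saddle point itself. The calculation locates one with a single imaginary frequency of 487i cm-1, and the path has a single stage. The optimised structure has a C4-C1 distance of 2.18 Å at the transition state; the forecast of 2.25 Å for C4-C1 came out 0.07 Å too long, which counts as a hit. Across the other gap it has a C8-O2 distance of 1.97 Å. The forecast of 1.75 Å for C8-O2 came out 0.22 Å too short. For scale, the path ends with a C4-C1 distance of 1.56 Å at the product end of the path and a C8-O2 distance of 1.37 Å. The motion across the barrier divides between the two contacts: C4-C1 makes up 28% of the stretching of the two forming bonds in the imaginary mode, and C8-O2 makes up 72% of the stretching of the two forming bonds in the imaginary mode.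

Distances alone leave open how much bonding is present at the saddle point. Here charges are IAO charges and bond orders are Wiberg bond orders in the IAO basis, at B3LYP-D3(BJ)/def2-SVP. The forming bonds show a C4-C1 bond order of 0.36 at the transition state and a C8-O2 bond order of 0.32. The two bonds that change their order show a C4-C8 bond order of 1.31 and a C1-O2 bond order of 1.39. C4-C1 has covered 38% of the way to its product bond order, and C8-O2 has covered 30% of the way to its product bond order. By this measure, the forecast that C8-O2 would form well ahead of C4-C1 does not hold. The two forming bonds have made 34% of their change in bond order on average. As to the position of the transition state, the blind forecast that the transition state would be central does not hold: the transition state is early.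

The following question is how the electrons are shared between the two molecules at this point. In the computed structure, partner A has given up 0.16 e of charge at the transition state, and partner B has taken up 0.16 e of charge at the transition state. The separated partners have the HOMO of partner A at -5.9 eV at B3LYP-D3(BJ)/def2-SVP and the LUMO of partner B at -1.1 eV at B3LYP-D3(BJ)/def2-SVP. Of the two possible pairings of frontier orbitals, the gap from the HOMO of partner A to the LUMO of partner B at B3LYP-D3(BJ)/def2-SVP, 4.7 eV, is smaller than the gap from the HOMO of partner B to the LUMO of partner A at B3LYP-D3(BJ)/def2-SVP, 6.5 eV.

Energies come last, and for them barriers are counted from the separated molecules; unless something else is named they are given in free energy (low modes after Grimme, 1 atm), in the gas phase, at ωB97M-V/def2-TZVP//B3LYP-D3(BJ)/def2-SVP. The overall step has a -18.5 kcal/mol reaction energy in free energy (low modes after Grimme, 1 atm) between the separate, relaxed molecules of the two sides at ωB97M-V/def2-TZVP//B3LYP-D3(BJ)/def2-SVP in the gas phase. Then comes the cost of bending the two molecules into the shape of the saddle point. Split into its parts, the 18.6 kcal/mol of electronic energy to distort partner A, the 10.7 kcal/mol of electronic energy to distort partner B and the electronic interaction energy of -10.6 kcal/mol between them add up to the barrier of 18.7 kcal/mol in electronic energy above the separated molecules at B3LYP-D3(BJ)/def2-SVP in the gas phase. Going from the gas phase to the SMD (solvation model based on density) continuum model of acetonitrile at B3LYP-D3(BJ)/def2-SVP, in electronic energy, raises the barrier, counted from the separated molecules, by 1.6 kcal/mol. Going from the gas phase to the SMD (solvation model based on density) continuum model of toluene at B3LYP-D3(BJ)/def2-SVP, in electronic energy, raises the barrier, counted from the separated molecules, by 1.5 kcal/mol. Turning to the choice of functional and basis set, with the saddle point and the minima on both sides kept as optimised at B3LYP-D3(BJ)/def2-SVP, the barrier in free energy (low modes after Grimme, 1 atm) above the separated molecules in the gas phase comes to 35.4 kcal/mol at B3LYP-D3(BJ)/def2-SVP, 33.5 kcal/mol at B3LYP-D3(BJ)/6-31G(d), 41.8 kcal/mol at M06-2X/def2-TZVP, 33.9 kcal/mol at PBE0-D3(BJ)/def2-SVP and 40.5 kcal/mol at ωB97M-V/def2-TZVP. The blind forecast of 35.0 kcal/mol for the barrier in free energy (low modes after Grimme, 1 atm) above the separated molecules at ωB97M-V/def2-TZVP//B3LYP-D3(BJ)/def2-SVP in the gas phase came out 5.5 kcal/mol too low.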